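Notes for later, starting from the drawing: `c1coc(/[CH:9]=[CH:3]\[CH2:8][N:1]=[N+:4]=[N-:7])c1>>c1coc([C@@H:9]([N:7]=[N+:4]=[N-:1])[CH:3]=[CH2:8])c1`. On the left, a furan ring sits on C9, attached through the ring carbon next to its oxygen, and C9 is one end of the alkene, with C3 at the other end. The alkene is drawn cis, with the furan ring and the methylene carbon C8 on the same side. The azide group hangs on C8 through N1; N4 is its central nitrogen, with the formal positive charge, and N7 is its free end, with the formal negative charge.

The step drawn here, read from left to right, is a [3,3]-sigmatropic shift of an allylic azide (Winstein rearrangement).

The left side is an open-chain azide with the furan ring at the far end of its alkene. The right side is an isomer of it: an azide on the carbon that bears the furan ring, with a terminal vinyl group on that same carbon. New on the product side is N7-C9. Gone is N1-C8. C8-C3 rises to a double bond, and C3-C9 drops to a single bond. The azide group is now attached through N7, and N1 is its free end, with the formal negative charge. C8 is the terminal methylene of the vinyl group. C9 is a stereocentre in the product, drawn as one configuration, with four different substituents.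

For both reaction energies the reactant side's energy is taken off the product side's: a difference between the reactant and the product, each at its lowest located minimum; the class is one in which one molecule becomes another; energies, geometries and harmonic frequencies alike come from B3LYP-D3(BJ)/def2-SVP, gas phase. This step's reaction energy: 7.5 kcal/mol in electronic energy, 6.8 kcal/mol with zero-point energy; the correction is -0.7 kcal/mol. The correction is a change in zero-point energy, the energy that every vibration keeps even at absolute zero: no molecule is gained or lost here, so the correction reflects stiffer or softer vibrations, not more or fewer of them. Whatever the class, over 14,077 computed steps in which one molecule becomes another, the largest with 26 non-hydrogen atoms, 0.0 kcal/mol is the median correction, and from -0.9 kcal/mol to +1.8 kcal/mol lie four in five; for a step whose class is not counted, that gives: the electronic reaction energy as it stands, margin 1.8 kcal/mol. In this one class 108 steps are counted: median correction -0.5 kcal/mol, four fifths of them between -0.9 kcal/mol and -0.3 kcal/mol; this step lies inside that range. For a further step of the class: take 0.5 kcal/mol off its electronic reaction energy to obtain the one with zero-point energy; margin 0.4 kcal/mol, as far as that range reaches from the median; both margins are on the correction between the two kinds of energy, neither on the level's own error. This step by the coarser rule: 7.5 kcal/mol unchanged, against 6.8 kcal/mol from the calculation, a gap of 0.7 kcal/mol, inside that rule's margin of 1.8 kcal/mol. By the class's rule the estimate is 7.5 kcal/mol less 0.5 kcal/mol, or 7.0 kcal/mol: a gap of 0.2 kcal/mol to the computed 6.8 kcal/mol, inside that rule's margin of 0.4 kcal/mol; the nearer estimate is the class's.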